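In `C[C:4](=[CH2:8])[CH:7]=[O:5].CCS[CH:6]=[CH2:3]>>CCS[C@@H:6]1[O:5][CH:7]=[C:4](C)[CH2:8][CH2:3]1`, the new bonds C8-C3 and O5-C6 form. C4-C7 rises to a double bond. C8-C4, C7-O5 and C3-C6 drop to a single bond each. As drawn, from left to right, this step is a hetero-Diels-Alder reaction of a heterodiene with an alkene. The methyl group stays on C4, the ethylthio group stays on C6, and O5, C7, C4, C8, C3 and C6 end up in a ring of six atoms in the product `CCS[C@H]1CCC(C)=CO1`. The transition state on this path is endo, with the ethylthio group as the reference group.

How high is the saddle point that separates the two partners from this ring? In which kind of energy is that height quoted, and from which zero is it counted? One saddle point carries several correct numbers, and each of them answers a different form of these questions.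

The setting, unless another is named: electronic energy, ωB97M-V/def2-TZVP//B3LYP-D3(BJ)/def2-SVP, the gas phase, with a barrier measured from the separated molecules. For this saddle point the calculation gives a barrier that comes to 18.9 kcal/mol above the separated molecules, in electronic energy at ωB97M-V/def2-TZVP//B3LYP-D3(BJ)/def2-SVP in the gas phase. The next term to include is the zero-point energy of the vibrations. With it, the step carries a barrier that comes to 20.8 kcal/mol above the separated molecules, in electronic energy with zero-point energy at ωB97M-V/def2-TZVP//B3LYP-D3(BJ)/def2-SVP in the gas phase. The enthalpy of activation is the difference in enthalpy between the transition state and its starting point, namely the electronic difference plus the zero-point term and the thermal terms. As an enthalpy, the step shows a barrier that comes to 20.0 kcal/mol above the separated molecules, in enthalpy at ωB97M-V/def2-TZVP//B3LYP-D3(BJ)/def2-SVP in the gas phase. Free energy is the next quantity, and the calculation puts the step at a barrier that comes to 34.2 kcal/mol above the separated molecules, in free energy (harmonic, 1 atm) at ωB97M-V/def2-TZVP//B3LYP-D3(BJ)/def2-SVP in the gas phase. Changing the treatment of the low modes leads to a barrier that comes to 34.6 kcal/mol above the separated molecules, in free energy (low modes after Grimme, 1 atm) at ωB97M-V/def2-TZVP//B3LYP-D3(BJ)/def2-SVP in the gas phase. The last choice is the standard state, and here the step stands at a barrier that comes to 32.3 kcal/mol above the separated molecules, in free energy (harmonic, 1 M) at ωB97M-V/def2-TZVP//B3LYP-D3(BJ)/def2-SVP in the gas phase. The other treatment of the low modes yields a barrier that comes to 32.7 kcal/mol above the separated molecules, in free energy (low modes after Grimme, 1 M) at ωB97M-V/def2-TZVP//B3LYP-D3(BJ)/def2-SVP in the gas phase.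

Each of these counts begins at the separated molecules. The two partners also form a complex, and that complex is a zero of its own. From it, the step has a barrier that comes to 22.2 kcal/mol above the complex of the two partners, in electronic energy at ωB97M-V/def2-TZVP//B3LYP-D3(BJ)/def2-SVP in the gas phase. In free energy, the same zero gives a barrier that comes to 25.8 kcal/mol above the complex of the two partners, in free energy (harmonic, 1 M) at ωB97M-V/def2-TZVP//B3LYP-D3(BJ)/def2-SVP in the gas phase. How wide is the distance between the two zeros? Counted from the complex of the two partners the barrier in electronic energy at B3LYP-D3(BJ)/def2-SVP in the gas phase is 6.2 kcal/mol higher than counted from the separated molecules. One caution: in a basis of this size each partner borrows the other's basis functions once the two are close, which lowers the complex and the transition state by a few kcal/mol against the separated molecules (basis-set superposition).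

Where does the step lead? The path ends with a -23.4 kcal/mol reaction energy between the minima at the two ends of the path, in electronic energy at B3LYP-D3(BJ)/def2-SVP in the gas phase. The step closes with a -25.9 kcal/mol reaction energy between the minima at the two ends of the path, in electronic energy at ωB97M-V/def2-TZVP//B3LYP-D3(BJ)/def2-SVP in the gas phase.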